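`C=C/[C:8](N)=[C:9](/[C:2]#N)[NH2:4]`

C8-C2 has to be made and C9-C2 has to be broken in this reaction: `C=C/[C:8](N)=[C:9](/[C:2]#N)[NH2:4]>>C=C[C:8](N)([C:2]#N)[C-:9]=[NH2+:4]`. In this step, as in every member of its class, a carbon-carbon bond forms, a carbon-carbon bond breaks, a carbon-nitrogen single bond becomes a double bond and a carbon-carbon double bond becomes a single bond; the members are steps that start from one molecule, all from a public data set and recomputed here. The sorting looks at the changing bonds and at which of them share an atom, at nothing beyond in the molecule; the members hold up to 10 non-hydrogen atoms. The starting molecule is an open chain of four carbons with two carbon-carbon double bonds, and it carries no formal charge as drawn. A vinyl group is joined through a single bond to C8, and C8 is double-bonded to C9. C8 holds that vinyl group and an amino group. C9 holds a second amino group, whose nitrogen is N4, and a cyano group, whose carbon is C2. Neither C8 nor C9 carries a hydrogen, while N4 carries two. The change is confined to the four labelled atoms. C2 is attached to C9 in the reactant and to C8 in the product, so the cyano group has changed carbons across the bond that links them: C9-C2 breaks and C8-C2 forms. In the same step, C8-C9 drops to a single bond and C9-N4 rises to a double bond. At the saddle point, three of the four labelled atoms form a ring, and the other labelled atom lies outside it. New in the product are a C8 with four single bonds, one of them to the cyano group, a formal negative charge on C9 and a formal positive charge on N4. Measured from the minimum at the reactant end of the path, the two barriers share one level, B3LYP-D3(BJ)/def2-SVP in the gas phase, which also gave geometries and harmonic frequencies; in this class one molecule passes through the saddle point. The zero-point energy is the vibrational energy left at absolute zero; the saddle point's share less the starting point's is added to the electronic barrier. In electronic energy the barrier is 68.8 kcal/mol, with zero-point energy 67.0 kcal/mol: this step's correction comes to -1.8 kcal/mol. Over 110 counted steps of the class: a median correction of -2.0 kcal/mol, -2.6 kcal/mol to -1.6 kcal/mol for four in five; this step's correction lies inside that range. With 2.0 kcal/mol taken off, the electronic barrier met the barrier with zero-point energy within 0.6 kcal/mol in at least four of five counted steps; the same serves for a further step of the class. The rule's answer for this step is 66.8 kcal/mol, the calculated barrier 67.0 kcal/mol; they part by 0.2 kcal/mol: inside the margin.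

How often such an estimate holds was counted on some computed cases of the class; for further cases it may hold less often.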